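`CC[S@@:5](=O)[O:8][CH2:3][C:6]#[C:1]CC(C)C`

The ring in which the bonds change holds five atoms at the saddle point, S5, O8, C3, C6 and C1, and they belong to this reaction: `CC[S@@:5](=O)[O:8][CH2:3][C:6]#[C:1]CC(C)C>>CC[S:5](=O)(=[O:8])[C:1](CC(C)C)=[C:6]=[CH2:3]`. As drawn, from left to right, this step is a [2,3] rearrangement of a propargyl sulfinate to an allenyl sulfone.

A sceptic reads the drawing before trusting any figure. In the reactant, O8 bridges S5 and C3, and the triple bond lies between C6 and C1. In the product, S5 carries C1 and O8 is drawn double to sulfur, beside the other oxygen, which stays where it was. The ethyl group remains on S5 and the branched alkyl chain remains on C1. C1-S5 forms and C3-O8 breaks. C6-C3 rises to a double bond, O8-S5 rises to a double bond, and C1-C6, drawn triple on the left, is drawn double on the right.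

The saddle point and the minima on both sides were optimised at B3LYP-D3(BJ)/def2-SVP; each further level named here is a single point on those structures. What has to be known? How high is the barrier at each level, what is the reaction energy at each, and how far does one barrier stand from another? The level is B3LYP-D3(BJ)/def2-SVP in the gas phase, the energies are given in electronic energy and a barrier is counted from the reactant at its lowest located minimum, unless something else is named.

The figure to begin from is a 34.9 kcal/mol barrier in electronic energy above the reactant at its lowest located minimum at B3LYP-D3(BJ)/def2-SVP in the gas phase. The first single point gives a 35.9 kcal/mol barrier in electronic energy above the reactant at its lowest located minimum at M06-2X/def2-TZVP//B3LYP-D3(BJ)/def2-SVP in the gas phase. The second single point gives a 28.0 kcal/mol barrier in electronic energy above the reactant at its lowest located minimum at PBE0-D3(BJ)/def2-TZVP//B3LYP-D3(BJ)/def2-SVP in the gas phase.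

And the two ends of the step, what separates them? The optimisation level has a -0.5 kcal/mol reaction energy in electronic energy between the reactant and the product, each at its lowest located minimum at B3LYP-D3(BJ)/def2-SVP in the gas phase. The first single point brings a -8.3 kcal/mol reaction energy in electronic energy between the reactant and the product, each at its lowest located minimum at M06-2X/def2-TZVP//B3LYP-D3(BJ)/def2-SVP in the gas phase. The second brings a -15.5 kcal/mol reaction energy in electronic energy between the reactant and the product, each at its lowest located minimum at PBE0-D3(BJ)/def2-TZVP//B3LYP-D3(BJ)/def2-SVP in the gas phase.

Three barriers are now on the page, and the sceptic still asks for the distance between them, taken in the same order of levels. In electronic energy in the gas phase, the change from B3LYP-D3(BJ)/def2-SVP to M06-2X/def2-TZVP//B3LYP-D3(BJ)/def2-SVP moves the barrier, counted from the reactant at its lowest located minimum, by 1.0 kcal/mol: the two values count as about the same. For the second single point, in electronic energy in the gas phase, the change from B3LYP-D3(BJ)/def2-SVP to PBE0-D3(BJ)/def2-TZVP//B3LYP-D3(BJ)/def2-SVP lowers the barrier, counted from the reactant at its lowest located minimum, by 6.9 kcal/mol.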